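Student: How high is the barrier when the carbon-oxygen bond of this alcohol adds to the enamine double bond, and what is the reaction energy?

Here is the problem as it is set. The reaction is `C/[CH:3]=[C:2](\C)N.C[CH:7](C)[OH:9]>>C[CH:3]([C:2](C)(N)[OH:9])[CH:7](C)C`. Wanted are the barrier and the reaction energy, in the convention given next. The RGD1 data set gives the saddle point and the energies: electronic energies at B3LYP-D3/TZVP in the gas phase, each side as the set optimised it, each molecule on its own. Ours, on the set's geometries, are the bond orders (Wiberg, IAO basis) and the IAO charges, at B3LYP-D3(BJ)/def2-SVP. The set assigned the saddle point to this reaction with a trained classifier, and it reports no path followed from it at a DFT level.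

Begin with the drawn structures. In the reactants C7 carries the hydroxyl oxygen O9, and C2, which bears the amino group, is double-bonded to C3. In the product C7 is attached to C3 and O9 sits on C2. So C7-C3 forms, O9-C2 forms, C7-O9 breaks, and C2-C3 drops to a single bond. The four reacting atoms make a ring of four at the transition state.

What would one expect without a computer? The forecaster reasoned that adding a sigma bond to a pi bond through four centres is electronically unfavourable, so the barrier should be very high in a medium that gives the departing hydroxyl group no help. It expected the amino group to bring the cost down somewhat, since C3 should then act as the nucleophilic carbon while C2 should take up positive charge. The forecaster thought that breaking C7-O9 would dominate the saddle point, so this bond should be heavily stretched. It reasoned that O9-C2 should form late, but that the small ring should keep the two atoms fairly close.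

Now the geometry of the saddle point. The optimised structure has C7-O9 measuring 2.25 Å at the transition state and O9-C2 measuring 2.25 Å. On the breaking bond, the forecast of 2.10 Å for C7-O9 was 0.15 Å too short, which counts as a hit. The forecast of 2.30 Å for O9-C2 was 0.05 Å too long, which counts as a hit.

How far has each bond come there? In shares of the change, C7-O9 has made 64% of its change in bond order, and O9-C2 has made 20% of its change in bond order.

Next the height. The calculation gives a barrier of 78.8 kcal/mol above the separate reactants. As to that energy, the blind forecast of 72.0 kcal/mol for the barrier was 6.8 kcal/mol too low.

For the two sides set against each other, the data set has a reaction energy that comes to -17.4 kcal/mol. The way back has a reverse barrier above the product that comes to 96.2 kcal/mol.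

Answer: a barrier of 78.8 kcal/mol above the separate reactants at B3LYP-D3/TZVP; a reaction energy of -17.4 kcal/mol at B3LYP-D3/TZVP.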